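In `C[C@@H:9]1[CH:7]=[C:3](c2ccc(Cl)cc2)[CH2:4][S:6]1(=O)=O>>C/[CH:9]=[CH:7]/[C:3](c1ccc(Cl)cc1)=[CH2:4].O=[S:6]=O` C9-S6 breaks and C4-S6 breaks. C9-C7 rises to a double bond, C3-C4 rises to a double bond, and C7-C3 drops to a single bond. No atoms are joined here that were apart on the left. The equation has one molecule on the left and two on the right.

The ring on the left has five members: S6, C4, C3, C7 and C9. S6 carries two oxygens, each drawn with a double bond, and it keeps them both, leaving as `O=[S:6]=O`. C4 is a plain methylene bonded to S6. C3 holds the chlorophenyl group and is one end of the ring's only carbon-carbon double bond; C7, with its single hydrogen, is the other end. C9 is the stereocentre: it bears the methyl group and one hydrogen, and it is bonded to S6.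

Take the sulfur out and four carbons remain in a row, C9, C7, C3 and C4, with the methyl group hanging off C9. The ring had one carbon-carbon double bond; the chain has two, one on each side of C7-C3. That gives the diene `[CH2:4]=[C:3](/[CH:7]=[CH:9]/C)c1ccc(Cl)cc1`. C4 is now a terminal methylene and C3 still holds the chlorophenyl group. C9 is no stereocentre in the diene: it carries the methyl group in a double bond drawn trans. The chlorophenyl ring and its chlorine are drawn alike on both sides.

How high is the barrier for S6 to part from C9 and C4?

Each number in a solvent rests on single points at the gas-phase geometries, in electronic energy at B3LYP-D3(BJ)/def2-SVP, and is set against the gas phase; the barrier is counted from the minimum at the reactant end of the path; up to 0.5 kcal/mol counts as about the same. The calculation gives this step a barrier of 19.3 kcal/mol in the gas phase. The conductor-like model raises the barrier by 0.7 kcal/mol in acetonitrile and raises it by 0.4 kcal/mol in toluene: the second counts as about the same as in the gas phase. SMD raises the barrier by 0.8 kcal/mol in acetonitrile and raises it by 0.4 kcal/mol in toluene: the second counts as about the same as in the gas phase. Which of the two continuum models is used, the conductor-like one or SMD, moves the barrier by no more than 0.5 kcal/mol for either solvent. Charges are IAO charges. The labelled atoms are, as drawn, the ring carbons C9, C7, C3 and C4 and the sulfur S6, and the bonds that change at them are C9-S6 and C4-S6, which break, C9-C7 and C3-C4, which rise to double bonds, and C7-C3, which drops to a single bond. Signs aside, the labelled atoms bear 0.59 e less charge at the transition state than at the reactant end of the path. In every 100 steps computed alike whose labelled atoms bear over 0.10 e less charge, signs aside, at the transition state, acetonitrile in the conductor-like model lowers the barrier in 31, raises it in 34 and leaves it about the same in 35: this step belongs to the 34 with the higher barrier; in SMD acetonitrile raises this step's barrier. This step's gas-phase barrier is better taken from ωB97M-V/def2-TZVP, which on the same geometries gives 32.3 kcal/mol.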